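`Clc1ccc(/[CH:4]=[CH:7]/[CH2:6][O:2][C:3]#[N:9])cc1`

The ring in which the bonds change has six atoms; read from the oxygen, it runs O2, C3, N9, C4, C7, C6 and back to O2. All six belong to one molecule, `N#COC/C=C/c1ccc(Cl)cc1`, which with labels on the reacting atoms is `Clc1ccc(/[CH:4]=[CH:7]/[CH2:6][O:2][C:3]#[N:9])cc1`. A cyano group, C3 triple-bonded to N9, sits on the oxygen O2, and O2 is joined to the methylene carbon C6. C6 is bonded to C7, the middle carbon of the allyl part, which bears one hydrogen and is double-bonded to C4. C4, the end carbon of that double bond, carries one hydrogen and a para-chlorophenyl group, and this group is drawn trans to C6 across the double bond.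

The whole change is written `Clc1ccc(/[CH:4]=[CH:7]/[CH2:6][O:2][C:3]#[N:9])cc1>>Clc1ccc([C@@H:4]([N:9]=[C:3]=[O:2])[CH:7]=[CH2:6])cc1`. In this one step, N9-C4 forms and O2-C6 breaks. In the same step, C3-O2 rises to a double bond, N9-C3 goes from triple to double, C6-C7 rises to a double bond, and C7-C4 drops to a single bond.

The product is `C=C[C@H](N=C=O)c1ccc(Cl)cc1`, labelled `Clc1ccc([C@@H:4]([N:9]=[C:3]=[O:2])[CH:7]=[CH2:6])cc1`. The atoms O2, C3 and N9 keep their sequence and now make up an isocyanate group, with O2 at its free end and N9 attached to C4. The three carbons C4, C7 and C6 also keep their sequence. C7 and C6 now make up a vinyl group, in which C6 is a methylene end holding its two hydrogens. C4 is now a saturated carbon with four different groups: its hydrogen, the para-chlorophenyl group, the isocyanate nitrogen and the vinyl group. It is drawn with one defined configuration. The para-chlorophenyl group stays on C4 throughout, with its chlorine in the same place on the benzene ring.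

This reaction's class has a card, which rests on 46 reactions of our own computing; each is, as drawn, a [3,3]-sigmatropic rearrangement of an allylic cyanate or thiocyanate to an isocyanate or isothiocyanate, and has a path that joins its two ends; all of them vary in the (E) group on the end carbon of the allyl part of the cyanate. At ωB97M-V/def2-TZVP//B3LYP-D3(BJ)/def2-SVP in the gas phase, all energies are electronic; a barrier counts from the minimum at the reactant end of the path. The card's barriers have a median of 18.0 kcal/mol; eight of ten lie between 13.1 kcal/mol and 19.0 kcal/mol. As an estimate for a member left out, the median of the others has a mean absolute error of 1.6 kcal/mol; for 76% of the members it lies within two kcal/mol. For this reaction the estimate, the median of the other members, is 18.0 kcal/mol. Calculated, the barrier is 18.0 kcal/mol. That lies inside the span of the card's middle eight tenths. The estimate came out exactly right, to the tenth; the card's mean error is 1.6 kcal/mol. At the saddle point, for N9-C4 the card's middle eight tenths run from 2.42 Å to 2.59 Å, the card's estimate is 2.49 Å, the calculated length 2.52 Å; for O2-C6 the card's middle eight tenths run from 2.03 Å to 2.10 Å, the card's estimate is 2.06 Å, the calculated length 2.10 Å. The saddle point is early, judged by how far the bond changes have come.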